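`C[Si:7](C)(C)[C:1](c1cccc(C#N)c1)=[O:8]`

The bonds at issue are Si7-C1 and Si7-O8, in this reaction: `C[Si:7](C)(C)[C:1](c1cccc(C#N)c1)=[O:8]>>C[Si:7](C)(C)[O:8][C:1]c1cccc(C#N)c1`. One neutral molecule reacts, with no partner beside it, and one neutral molecule comes out. The reactant has a carbonyl group made up of C1 and O8, with a double bond between the two atoms. Apart from O8, C1 carries two groups: a silicon atom, Si7, with three methyl groups on it, and a benzene ring. On that ring a cyano group stands in the meta position relative to C1. O8 has no substituent of its own. Si7 moves from C1 to O8: Si7-C1 breaks, Si7-O8 forms, and C1-O8 drops to a single bond in the same step. What is new in the product is O8 standing between Si7 and C1, and a carbene centre at C1, which now has two bonds, one to O8 and one to the ring.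

We have computed 48 reactions of this reaction's class ourselves and counted them into a card (a summary in numbers, counted over reactions of one class); as drawn, each of them is a 1,2-shift of silicon from carbon to oxygen in an acylsilane; all of them start from an acylsilane with three hydrogens or three methyl groups on silicon, or an acetylsilane with two hydrogens and a carbon group on silicon. Energies are electronic energies at ωB97M-V/def2-TZVP//B3LYP-D3(BJ)/def2-SVP in the gas phase; a barrier counts from the minimum at the reactant end of the path. Eight of ten barriers of the card lie between 27.7 kcal/mol and 30.5 kcal/mol; the median is 29.3 kcal/mol. Tried on its own members, each left out in turn, the median of the others misses the calculated barrier by 0.9 kcal/mol on the mean; 85% of these estimates lie within two kcal/mol. Without this reaction in the count the card's median, its estimate, is 29.3 kcal/mol. 29.0 kcal/mol is the barrier from this reaction's own calculation. Held against the range that eight in ten of the card's barriers fill, this barrier lies inside it. The estimate stands 0.3 kcal/mol too high, which is smaller than the 0.9 kcal/mol that the card errs by on the mean. At the saddle point, in eight of ten of the card's reactions Si7-O8 measures between 1.81 Å and 1.89 Å; the card's estimate is 1.84 Å, the calculated length 1.89 Å; in eight of ten of the card's reactions Si7-C1 measures between 2.04 Å and 2.09 Å; the card's estimate is 2.06 Å, the calculated length 2.05 Å.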